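`CO[C@@:2]12[CH:5]=[CH:9][C@@H:3]([O:11][C:8]1=O)[C:4](C(F)(F)F)=[CH:6]2>>CO[c:2]1[cH:5][cH:9][cH:3][c:4](C(F)(F)F)[cH:6]1.O=[C:8]=[O:11]`

`CO[C@@:2]12[CH:5]=[CH:9][C@@H:3]([O:11][C:8]1=O)[C:4](OC)=[CH:6]2>>CO[c:2]1[cH:5][cH:9][cH:3][c:4](OC)[cH:6]1.O=[C:8]=[O:11]`

Taken from left to right as drawn, the one reaction is a retro-Diels-Alder loss of carbon dioxide from the bicyclic adduct of a 2-pyrone and an alkyne and so is the other.

Both reactions share one skeleton. On the left-hand side stands a single bicyclic molecule with bridgehead carbons C2 and C3, joined by three bridges of two atoms each: C5 and C9, C6 and C4, and the ester bridge of C8 and O11, with C8 bonded to C2 and O11 to C3. C2 carries a methoxy group in both. On the right-hand side stand two molecules: a benzene ring built from C2, C5, C9, C3, C4 and C6, and carbon dioxide built from C8, O11 and the carbonyl oxygen. In both reactions C2-C8 and C3-O11 break, and no new bond joins atoms that were unbonded on the left. O11-C8 rises to a double bond. C2-C5, C2-C6, C9-C3 and C3-C4, drawn single on the left, gain double-bond character in the benzene ring. C5-C9 and C6-C4, drawn double on the left, are ring bonds of that benzene ring on the right.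

The one group that changes sits on C4: a trifluoromethyl group in the trifluoromethyl member, a methoxy group in the methoxy member. On the left-hand side C4 is a doubly bonded carbon, an atom whose own ring bonds change, and it stands next to C3, where C3-O11 breaks. On the right-hand side the group sits on the benzene ring between C3 and C6, with C6 separating it from C2.

Lower means more negative or less positive, and a lower member is named only where the two differ by more than 1.0 kcal/mol; right-hand side less left-hand side, taken between the separate, relaxed molecules of the two sides: that is either member's reaction energy; the four numbers rest on the structures optimised in the gas phase; only the medium changes; the reaction energies stay electronic and at B3LYP-D3(BJ)/def2-SVP.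

In the gas phase the reaction energy of the trifluoromethyl member is -54.3 kcal/mol and that of the methoxy member -52.4 kcal/mol, so that the trifluoromethyl member lies 1.9 kcal/mol lower.

The trifluoromethyl member's reaction energy in a conductor-like polarizable continuum model of toluene amounts to -53.3 kcal/mol, the methoxy member's to -51.5 kcal/mol, so that the trifluoromethyl member lies 1.8 kcal/mol lower.

The methoxy member's reaction energy less the trifluoromethyl member's equals the energy of an exchange on paper, in which the methoxy member's reaction runs forwards and the trifluoromethyl member's backwards.

The shifts from the gas phase to the conductor-like model of toluene are +1.0 kcal/mol (the trifluoromethyl member) and +0.9 kcal/mol (the methoxy member); that takes the difference from +1.9 kcal/mol to +1.8 kcal/mol: a change of 0.1 kcal/mol.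

Within the class (326 counted pairs from 245 reactions), the median sizes are 1.6 kcal/mol for the shift of a reaction energy and 0.1 kcal/mol for the change of a difference; in eight pairs out of ten the change stays at 0.3 kcal/mol or less; a lower member can be named in the gas phase in 247 pairs: in the conductor-like model of toluene the same member is lower in 239, the other in none, and the call is too close in 8; this pair is part of that count.

For one more pair from the class, estimate the difference in the conductor-like model of toluene by the one in the gas phase; eight times out of ten the two lie within 0.3 kcal/mol; the ranking is kept in 239 of 247 ranked pairs; one reaction energy alone shifts by 1.6 kcal/mol in the median, at least double the 0.1 kcal/mol of a difference; whether the continuum model is right in itself, these counts do not say.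

This pair: a change of 0.1 kcal/mol in the difference, within the 0.3 kcal/mol that covers eight pairs in ten; and the trifluoromethyl member keeps the lower reaction energy from the gas phase to the conductor-like model of toluene.

How often such an estimate holds was counted on some computed cases of the class; for further cases it may hold less often.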